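`c1ccc(C/[CH:7]=[S+:2]/[O-:4])cc1.CC(=O)[C:6]#[CH:5]`

Question: how far does the barrier of this step differ from level to level?

C7 of `c1ccc(C/[CH:7]=[S+:2]/[O-:4])cc1` carries a benzyl group and is doubly bonded to S2, which bears O4. In `CC(=O)[C:6]#[CH:5]`, C5 is the terminal carbon, with its one hydrogen, and C6 carries the acetyl group. The product side is `CC(=O)[C:6]1=[CH:5][C@@H:7](Cc2ccccc2)[S:2][O:4]1`. Reading the two sides, C7-C5 and O4-C6 are the two new bonds, and a five-membered ring of C6, C5, C7, S2 and O4 stands in the product. C7-S2 drops to a single bond, and the triple bond C5-C6 ends as a double bond.

The step drawn here, read from left to right, is a 1,3-dipolar cycloaddition of a sulfine (a thiocarbonyl oxide) to an alkyne.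

At the saddle point the reacting atoms form a ring of five atoms. The saddle point and the minima on both sides were optimised at B3LYP-D3(BJ)/def2-SVP, and every other level here is a single point on those geometries. How high is the barrier, and how far does its number differ at the other levels? Barriers are counted from the separated molecules; unless something else is named they are given in electronic energy, in the gas phase, at B3LYP-D3(BJ)/def2-SVP.

Start with a change of basis set alone: going from B3LYP-D3(BJ)/def2-SVP to B3LYP-D3(BJ)/def2-TZVP//B3LYP-D3(BJ)/def2-SVP, in electronic energy in the gas phase, raises the barrier, counted from the separated molecules, by 7.4 kcal/mol. Next comes a change of functional alone: going from B3LYP-D3(BJ)/def2-SVP to PBE0-D3(BJ)/def2-SVP//B3LYP-D3(BJ)/def2-SVP, in electronic energy in the gas phase, moves the barrier, counted from the separated molecules, by 0.6 kcal/mol, which counts as about the same. Another functional comes with two basis sets, and here going from B3LYP-D3(BJ)/def2-SVP to ωB97X-D/6-311+G(d,p)//B3LYP-D3(BJ)/def2-SVP, in electronic energy in the gas phase, raises the barrier, counted from the separated molecules, by 7.5 kcal/mol. With its second basis set, going from B3LYP-D3(BJ)/def2-SVP to ωB97X-D/def2-TZVP//B3LYP-D3(BJ)/def2-SVP, in electronic energy in the gas phase, raises the barrier, counted from the separated molecules, by 12.7 kcal/mol. For the remaining level, going from B3LYP-D3(BJ)/def2-SVP to ωB97M-V/def2-TZVP//B3LYP-D3(BJ)/def2-SVP, in electronic energy in the gas phase, raises the barrier, counted from the separated molecules, by 10.9 kcal/mol.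

Now the barriers themselves, in the same order. In the calculation, the geometry's own level has a barrier of 5.9 kcal/mol in electronic energy above the separated molecules at B3LYP-D3(BJ)/def2-SVP in the gas phase. The change of basis set alone gives a barrier of 13.3 kcal/mol in electronic energy above the separated molecules at B3LYP-D3(BJ)/def2-TZVP//B3LYP-D3(BJ)/def2-SVP in the gas phase. The change of functional alone gives a barrier of 5.3 kcal/mol in electronic energy above the separated molecules at PBE0-D3(BJ)/def2-SVP//B3LYP-D3(BJ)/def2-SVP in the gas phase. The pair of levels on one functional brings a barrier of 13.4 kcal/mol in electronic energy above the separated molecules at ωB97X-D/6-311+G(d,p)//B3LYP-D3(BJ)/def2-SVP in the gas phase and a barrier of 18.5 kcal/mol in electronic energy above the separated molecules at ωB97X-D/def2-TZVP//B3LYP-D3(BJ)/def2-SVP in the gas phase. The remaining level has a barrier of 16.8 kcal/mol in electronic energy above the separated molecules at ωB97M-V/def2-TZVP//B3LYP-D3(BJ)/def2-SVP in the gas phase.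

How much energy separates the two sides of the step? The computed answer at the geometry's own level is a reaction energy of -71.3 kcal/mol in electronic energy between the separate, relaxed molecules of the two sides at B3LYP-D3(BJ)/def2-SVP in the gas phase. The change of basis set alone comes with a reaction energy of -51.0 kcal/mol in electronic energy between the separate, relaxed molecules of the two sides at B3LYP-D3(BJ)/def2-TZVP//B3LYP-D3(BJ)/def2-SVP in the gas phase. The change of functional alone comes with a reaction energy of -78.6 kcal/mol in electronic energy between the separate, relaxed molecules of the two sides at PBE0-D3(BJ)/def2-SVP//B3LYP-D3(BJ)/def2-SVP in the gas phase. The pair of levels on one functional brings a reaction energy of -65.5 kcal/mol in electronic energy between the separate, relaxed molecules of the two sides at ωB97X-D/6-311+G(d,p)//B3LYP-D3(BJ)/def2-SVP in the gas phase and a reaction energy of -55.1 kcal/mol in electronic energy between the separate, relaxed molecules of the two sides at ωB97X-D/def2-TZVP//B3LYP-D3(BJ)/def2-SVP in the gas phase. The remaining level has a reaction energy of -57.6 kcal/mol in electronic energy between the separate, relaxed molecules of the two sides at ωB97M-V/def2-TZVP//B3LYP-D3(BJ)/def2-SVP in the gas phase.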